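Before any calculation, look at what sits on the reacting atoms: `CC[S@@:9](=O)COC.FC(F)(F)[C:4](=[O:5])[O:6][OH:8]>>CC[S:9](=O)(COC)=[O:8].FC(F)(F)[C:4]([OH:5])=[O:6]`. Partner A is `CC[S@@:9](=O)COC`, which bears S9, and partner B is `[O:5]=[C:4]([O:6][OH:8])C(F)(F)F`, which bears H8, C4, O5, O6 and O8. S9 carries an ethyl group, a methoxymethyl group and one oxygen. O8 is the end oxygen of the peroxy chain: it holds H8 and is bonded to O6, and O6 sits on C4, which bears O5 and the trifluoromethyl group. Two bonds form, S9-O8 and H8-O5, and two break, O8-H8 and O8-O6. In the drawn product, C4-O5 drops to a single bond and O6-C4 rises to a double bond. The step drawn here, read from left to right, is an oxidation of a sulfoxide to a sulfone by a peracid. The barrier is computed for the neutral sulfoxide and the neutral peracid in the gas phase, so it gives no rate, and this step alone does not show how a sulfoxide compares with its sulfide.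

What has to be known next? Does all of this happen in one stage, and does the hydrogen move with the oxygen or apart from it? How much has each bond changed at the saddle point, and what does the climb cost?

The path has a single stage, and the saddle point has a single imaginary frequency of 291i cm-1. Which bonds stretch in that mode? Of the stretching of the four forming and breaking bonds in the imaginary mode, O8-O6 makes up 54%; of the stretching of the four forming and breaking bonds in the imaginary mode, S9-O8 makes up 45%. And the hydrogen? Of the stretching of the four forming and breaking bonds in the imaginary mode, O8-H8 makes up 0%. The optimised structure at the saddle point has 2.30 Å for S9-O8 and 1.87 Å for H8-O5 and 0.99 Å for O8-H8 and 1.69 Å for O8-O6 at the transition state. For comparison, the path opens with O8-O6 measuring 1.43 Å at the reactant end of the path and O8-H8 measuring 0.99 Å.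

Bond orders come next, and charges are IAO charges and bond orders are Wiberg bond orders in the IAO basis, at B3LYP-D3(BJ)/def2-SVP. Which bond has moved furthest? O8-O6 stands at 36% of its change in bond order at the transition state, and S9-O8 stands at 20% of its change in bond order. For the hydrogen, O8-H8 stands at -2% of its change in bond order, and H8-O5 stands at 5% of its change in bond order. Along the path S9-O8 lags behind O8-O6, and along the path O8-H8 and H8-O5 change together. On average the four forming and breaking bonds stand at 15% of their change in bond order at the transition state, and the saddle point is early.

Which partner gives electrons? The frontier orbitals offer one measure: the gap from the HOMO of partner B to the LUMO of partner A at B3LYP-D3(BJ)/def2-SVP, 9.2 eV, is larger than the gap from the HOMO of partner A to the LUMO of partner B at B3LYP-D3(BJ)/def2-SVP, 4.3 eV. The charges offer another. S9 holds 0.99 e on S9 at the reactant end of the path, and then 1.14 e on S9 at the transition state. O8 holds -0.32 e on O8 at the reactant end of the path, and then -0.42 e on O8 at the transition state.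

Now the price of the climb. Energies are given in electronic energy at ωB97M-V/def2-TZVP//B3LYP-D3(BJ)/def2-SVP in the gas phase and a barrier is counted from the complex of the two partners, unless something else is named. The calculation gives a barrier of 14.2 kcal/mol in electronic energy above the complex of the two partners at ωB97M-V/def2-TZVP//B3LYP-D3(BJ)/def2-SVP in the gas phase. What does it cost to bend each partner into shape, and what comes back? The electronic distortion energy of partner B at B3LYP-D3(BJ)/def2-SVP in the gas phase, 13.8 kcal/mol, is larger than that of partner A, 3.5 kcal/mol. Against this stands an electronic interaction energy of -17.7 kcal/mol between the two distorted partners at the transition state at B3LYP-D3(BJ)/def2-SVP in the gas phase. Where does the step end? Its two ends are separated by a -83.9 kcal/mol reaction energy in electronic energy between the minima at the two ends of the path at ωB97M-V/def2-TZVP//B3LYP-D3(BJ)/def2-SVP in the gas phase.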